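`Fc1ccccc1[C@@H:3]1[CH:2]=[CH:5][O:9]1`

A fluorophenyl group sits on C3, beside one hydrogen, and C2 and C5 carry one hydrogen each, in the step `Fc1ccccc1[C@@H:3]1[CH:2]=[CH:5][O:9]1>>Fc1ccccc1/[CH:3]=[CH:2]/[CH:5]=[O:9]`. The fluorine stands on the benzene carbon next to the one bonded to C3.

The step drawn here, read from left to right, is a four-electron ring opening of a 2H-oxete.

What is the reactant? It is a four-membered ring of three carbons and one oxygen, with one carbon-carbon double bond inside it. In that ring O9 links C3 to C5, and C3 is drawn with a defined configuration.

What is the product? It is an open-chain aldehyde with C5 as the aldehyde carbon. Its chain runs from O9 through C5 and C2 to C3, and the alkene in that chain is drawn trans.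

Which bonds change between the two structures? O9-C3 breaks. C5-C2 drops to a single bond. C2-C3 rises to a double bond, and O9-C5 rises to a double bond.

The zero of every barrier is the reactant at its lowest located minimum; the structures are the gas-phase ones throughout, and a solvent model is laid on them in single-point calculations; the level is B3LYP-D3(BJ)/def2-SVP throughout, and the kind of energy is electronic.

This step's barrier stands at 19.1 kcal/mol in the gas phase and at 16.5 kcal/mol in a conductor-like polarizable continuum model of acetonitrile; that makes a shift of -2.6 kcal/mol.

Across the 318 steps counted in this class, a median shift of -1.7 kcal/mol is found, and a span of -2.4 kcal/mol to -0.8 kcal/mol for eight of ten; this step belongs to those counted and lies below that span.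

When a further step of the class is taken up, the class's rule gives that step's barrier in the conductor-like model of acetonitrile as the one in the gas phase less 1.7 kcal/mol, plus or minus 0.9 kcal/mol, the farthest that the span runs from its median; the margin is as wide as the shift scatters in the class and says nothing of a model's accuracy; more than half of the median shift is margin here (0.9 kcal/mol of 1.7 kcal/mol): the direction carries to a further step, the size much less so.

Taking this step as the case, 19.1 kcal/mol less 1.7 kcal/mol is 17.4 kcal/mol; the calculation in the conductor-like model of acetonitrile gives 16.5 kcal/mol, so that 0.9 kcal/mol lies between the two, inside the margin; the barrier in the gas phase, left as it is, lies 2.6 kcal/mol from the value computed in the conductor-like model of acetonitrile; a step past the span's end nearer the median may still be inside the margin, which goes by the longer side.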